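The bonds to be made and broken stand in the drawn reaction `C[C@:9]1(c2ccc(Br)cc2)[CH:6]=[CH:8][O:4]1>>C/[C:9](c1ccc(Br)cc1)=[CH:6]/[CH:8]=[O:4]`. As drawn, from left to right, this step is a four-electron ring opening of a 2H-oxete. O4-C9 is the one sigma bond that breaks, and no sigma bond forms between atoms that were apart. The reactant contains a four-membered ring of O4, C8, C6 and C9, with a double bond between C6 and C8. C9 is the saturated ring carbon and a drawn stereocentre: besides O4 and C6 it carries a methyl group and a para-bromophenyl group. C6 and C8 each bear one hydrogen. The product is an open-chain unsaturated aldehyde. O4-C8 rises to a double bond and becomes its carbonyl group, with O4 bonded to C8 alone. C6-C9 rises to a double bond, and C8-C6 drops to a single bond. C9 is now an alkene carbon and no longer a stereocentre. As drawn, the methyl group stands trans to C8 across the new alkene, and the para-bromophenyl group stands cis to C8. Every barrier is taken from the reactant at its lowest located minimum; every barrier here is an electronic energy at B3LYP-D3(BJ)/def2-SVP; nothing was optimised in a solvent model: the gas-phase geometries are kept, and the energy in such a model is computed on them as they are. For this step the calculation gives a barrier of 21.4 kcal/mol in the gas phase and of 20.2 kcal/mol in a conductor-like polarizable continuum model of toluene, a shift of -1.2 kcal/mol with the change of medium. Across the 318 steps counted in this class, the same change of medium shifts the barrier by -0.9 kcal/mol in the median, and by -1.3 kcal/mol to -0.4 kcal/mol in eight of ten; this step belongs to those counted and lies within that span. If a further step of this class is in question, its barrier in the gas phase less 0.9 kcal/mol stands for the one in the conductor-like model of toluene, the margin being 0.5 kcal/mol (so far does the span reach from its median); the margin is as wide as the shift scatters in the class and says nothing of a model's accuracy; with 0.5 kcal/mol of margin on 0.9 kcal/mol, eight cases of ten share the sign of the shift, while its size runs from -1.3 kcal/mol to -0.4 kcal/mol. On the present step 21.4 kcal/mol less 0.9 kcal/mol comes out at 20.5 kcal/mol; computed in the conductor-like model of toluene, the barrier is 20.2 kcal/mol, and that leaves 0.3 kcal/mol, inside the margin; without the 0.9 kcal/mol of the rule the gap is 1.2 kcal/mol.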